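`[H]/N=[C:4](/C/[CH:3]=[CH:7]\O)[O:6]C`

What has to be made and what has to be broken among C4, C3, C7 and O6, and which of the bonds C4-C3, C7-O6 and C4-O6 is which? Read it off the drawing: `[H]/N=[C:4](/C/[CH:3]=[CH:7]\O)[O:6]C>>[H]/N=[C:4]1/C[CH:3]1[CH:7](O)[O:6]C`. The bonds that change in this step: a carbon-carbon bond forms, a carbon-oxygen bond forms, a carbon-oxygen bond breaks and a carbon-carbon double bond becomes a single bond; the members of its class, steps that start from one molecule, drawn from a public data set and recomputed here, share this pattern. In the steps of one class the same bonds change and the same ones share an atom; the members have at most 10 non-hydrogen atoms.

You start from one open-chain molecule. What does C4 carry? It has a double bond to a nitrogen bearing one hydrogen, a single bond to the methoxy oxygen O6, and a single bond to a methylene group. That methylene group links C4 to C3. C3 bears one hydrogen and has a double bond to C7, and C7 bears one hydrogen and a hydroxyl group. Now the changes. C4-O6 breaks and C7-O6 forms, which passes the methoxy group from C4 to C7. C4-C3 forms, and C7-C3 drops to a single bond. At the saddle point the reacting atoms C4, C3, C7 and O6 form a ring of four atoms. What is new in the product? It has a ring of three carbons, made up of C4, C3 and the methylene carbon, and C7, outside that ring on C3, now bears the hydroxyl and methoxy groups on one carbon.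

One level throughout, B3LYP-D3(BJ)/def2-SVP, gas phase, geometries and harmonic frequencies included; in this class one molecule passes through the saddle point; each barrier is taken from the minimum at the reactant end of the path. Vibrations keep half a quantum each even at absolute zero: the zero-point energy; its change on the way to the saddle point goes into the barrier. The electronic barrier of this step, 76.8 kcal/mol, becomes 73.4 kcal/mol with zero-point energy: the correction amounts to -3.4 kcal/mol. Over 120 counted steps of the class: a median correction of -2.5 kcal/mol, -3.4 kcal/mol to -1.7 kcal/mol for four in five; this step's correction lies at the lower end of that range. Taking 2.5 kcal/mol off the electronic barrier of each of these steps gave the one with zero-point energy to within 0.9 kcal/mol in at least four cases in five: the margin to keep. Checked on this step itself: 74.3 kcal/mol from the rule, 73.4 kcal/mol from the calculation, a distance of 0.9 kcal/mol, inside the margin.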